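The ring of atoms in which the bonds change is where I begin, and the drawn reaction holds it: `C[C:1]([CH:8]=[CH2:2])=[CH2:4].CC(=O)[C:6]#[C:9]C(F)(F)F>>CC(=O)[C:6]1=[C:9](C(F)(F)F)[CH2:2][CH:8]=[C:1](C)[CH2:4]1`. I walk round it and take C2, C8, C1, C4, C6 and C9. At the saddle point these reacting atoms form a ring of six atoms. Now I commit to what the drawing demands. Two bonds form: C2-C9 and C4-C6. C8-C1 rises to a double bond. C2-C8 drops to a single bond. C1-C4 drops to a single bond. C9-C6 is triple on the left and double on the right. The acetyl group stands on C6, the trifluoromethyl group on C9, and the methyl group on C1. That settles the bookkeeping.

The step drawn here, read from left to right, is a Diels-Alder reaction with an alkyne as the dienophile. Turning an acyl group about its bond to the alkyne carbon can give more than one saddle point, and only one of them is given here, so its barrier is not shown to be the lowest; in a check of twelve reactions of ester and ketone alkynes (b3lyp-d3bj with def2-svp, three starts each, one group turned) two or three were found, the next about as high as the lowest on ten.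

Now I fix where my structures come from. The saddle point and the minima on both sides were optimised at B3LYP-D3(BJ)/def2-SVP. Every other level is a single point on those structures. What is open? How high is the barrier at each level? How far does the number differ from level to level? And what reaction energy does each level give? One convention comes ahead of any number: energies are given in electronic energy at B3LYP-D3(BJ)/def2-SVP in the gas phase and a barrier is counted from the separated molecules, unless something else is named.

I take the shifts one at a time, and I start with the level that keeps the basis set. In the calculation, going from B3LYP-D3(BJ)/def2-SVP to PBE0-D3(BJ)/def2-SVP//B3LYP-D3(BJ)/def2-SVP, in electronic energy in the gas phase, lowers the barrier, counted from the separated molecules, by 1.3 kcal/mol. I keep that name and change the basis set: going from B3LYP-D3(BJ)/def2-SVP to PBE0-D3(BJ)/def2-TZVP//B3LYP-D3(BJ)/def2-SVP, in electronic energy in the gas phase, moves the barrier, counted from the separated molecules, by 1.0 kcal/mol: the two values count as about the same. Two names remain, each with that second basis set. I take the first of them: going from B3LYP-D3(BJ)/def2-SVP to M06-2X/def2-TZVP//B3LYP-D3(BJ)/def2-SVP, in electronic energy in the gas phase, raises the barrier, counted from the separated molecules, by 5.8 kcal/mol. The last one is next: going from B3LYP-D3(BJ)/def2-SVP to ωB97X-D/def2-TZVP//B3LYP-D3(BJ)/def2-SVP, in electronic energy in the gas phase, raises the barrier, counted from the separated molecules, by 7.3 kcal/mol.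

Now the barriers themselves, in the same order, with the geometry's own level at the head. The calculation gives the step a barrier of 6.9 kcal/mol in electronic energy above the separated molecules at B3LYP-D3(BJ)/def2-SVP in the gas phase. Next in line stands a barrier of 5.6 kcal/mol in electronic energy above the separated molecules at PBE0-D3(BJ)/def2-SVP//B3LYP-D3(BJ)/def2-SVP in the gas phase. With the basis set changed, I write down a barrier of 7.9 kcal/mol in electronic energy above the separated molecules at PBE0-D3(BJ)/def2-TZVP//B3LYP-D3(BJ)/def2-SVP in the gas phase. The third name brings a barrier of 12.7 kcal/mol in electronic energy above the separated molecules at M06-2X/def2-TZVP//B3LYP-D3(BJ)/def2-SVP in the gas phase. I close the list with a barrier of 14.2 kcal/mol in electronic energy above the separated molecules at ωB97X-D/def2-TZVP//B3LYP-D3(BJ)/def2-SVP in the gas phase.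

One question is left: the two sides of the drawn reaction. I keep the order. The computed step has a -73.0 kcal/mol reaction energy in electronic energy between the separate, relaxed molecules of the two sides at B3LYP-D3(BJ)/def2-SVP in the gas phase. Next I note a -83.1 kcal/mol reaction energy in electronic energy between the separate, relaxed molecules of the two sides at PBE0-D3(BJ)/def2-SVP//B3LYP-D3(BJ)/def2-SVP in the gas phase. Then comes a -75.2 kcal/mol reaction energy in electronic energy between the separate, relaxed molecules of the two sides at PBE0-D3(BJ)/def2-TZVP//B3LYP-D3(BJ)/def2-SVP in the gas phase. The third name brings a -69.0 kcal/mol reaction energy in electronic energy between the separate, relaxed molecules of the two sides at M06-2X/def2-TZVP//B3LYP-D3(BJ)/def2-SVP in the gas phase. My list ends with a -70.3 kcal/mol reaction energy in electronic energy between the separate, relaxed molecules of the two sides at ωB97X-D/def2-TZVP//B3LYP-D3(BJ)/def2-SVP in the gas phase.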